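Look at the bonds in this step, `O=C(C(F)(F)F)[C:8]#[N+:3][S-:9].C1CC1[C:6](C1CC1)=[O:2]>>O=C(C(F)(F)F)[C:8]1=[N:3][S:9][O:2][C:6]1(C1CC1)C1CC1`: which ones have to be made? Two bonds form, C8-C6 and S9-O2. Which drawn bonds change with them? C8-N3 is drawn triple on the left and double on the right, and C6-O2 is drawn double on the left and single on the right. What about the charges as drawn? On the left, N3 carries a formal positive charge and S9 a formal negative one; on the right, both atoms are neutral. Now look at the substituents: C8 carries the trifluoroacetyl group, and C6 carries two cyclopropyl rings. The product holds a five-membered ring of two carbons, nitrogen, sulfur and oxygen.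

The step drawn here, read from left to right, is a 1,3-dipolar cycloaddition of a nitrile sulfide to a carbonyl group. This way round is one of two ways in which these two partners could add; calculation alone does not settle which way such partners take in an experiment.

Where do the structures come from? The saddle point and the minima on both sides were optimised at B3LYP-D3(BJ)/def2-SVP, and every other level you meet here is a single point on those geometries. That leaves you two questions. How high is the barrier, and how far does its number differ from level to level?

The setting, unless another is named: electronic energy, B3LYP-D3(BJ)/def2-SVP, the gas phase, with a barrier measured from the separated molecules.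

Begin at the geometry's own level, which gives a 14.6 kcal/mol barrier above the separated molecules, in electronic energy at B3LYP-D3(BJ)/def2-SVP in the gas phase. Now keep the structures and change the level. The next single point gives a 25.5 kcal/mol barrier above the separated molecules, in electronic energy at B3LYP/6-31G(d)//B3LYP-D3(BJ)/def2-SVP in the gas phase. Then we turn to another functional, with a 19.1 kcal/mol barrier above the separated molecules, in electronic energy at M06-2X/6-311+G(d,p)//B3LYP-D3(BJ)/def2-SVP in the gas phase. And the remaining single point? It gives an 18.7 kcal/mol barrier above the separated molecules, in electronic energy at M06-2X/6-31G(d)//B3LYP-D3(BJ)/def2-SVP in the gas phase.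

What about the two ends of the step? Again you begin at the geometry's own level, with a -14.4 kcal/mol reaction energy between the separate, relaxed molecules of the two sides, in electronic energy at B3LYP-D3(BJ)/def2-SVP in the gas phase. The next entry is a -3.8 kcal/mol reaction energy between the separate, relaxed molecules of the two sides, in electronic energy at B3LYP/6-31G(d)//B3LYP-D3(BJ)/def2-SVP in the gas phase. Then you have a -19.5 kcal/mol reaction energy between the separate, relaxed molecules of the two sides, in electronic energy at M06-2X/6-311+G(d,p)//B3LYP-D3(BJ)/def2-SVP in the gas phase. The remaining single point gives a -21.8 kcal/mol reaction energy between the separate, relaxed molecules of the two sides, in electronic energy at M06-2X/6-31G(d)//B3LYP-D3(BJ)/def2-SVP in the gas phase.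

Now set each barrier beside the one from the geometry's own level, keeping the levels in the same sequence. Set against B3LYP-D3(BJ)/def2-SVP, B3LYP/6-31G(d)//B3LYP-D3(BJ)/def2-SVP raises the barrier, counted from the separated molecules, by 10.9 kcal/mol; both barriers are in electronic energy in the gas phase. Next comes the second pair: set against B3LYP-D3(BJ)/def2-SVP, M06-2X/6-311+G(d,p)//B3LYP-D3(BJ)/def2-SVP raises the barrier, counted from the separated molecules, by 4.5 kcal/mol; both barriers are in electronic energy in the gas phase. And for the remaining single point, set against B3LYP-D3(BJ)/def2-SVP, M06-2X/6-31G(d)//B3LYP-D3(BJ)/def2-SVP raises the barrier, counted from the separated molecules, by 4.1 kcal/mol; both barriers are in electronic energy in the gas phase.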